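`COC[C@@H:9](C)[CH2:2][O:6][CH:3]=[O:4]`

What happens to the barrier of this reaction when the group on C9 is changed?

Let us start with the drawing, well before any energy comes in. Here is the methoxymethyl member as a labelled reaction: `COC[C@@H:9](C)[CH2:2][O:6][CH:3]=[O:4]>>COC[C:9](C)=[CH2:2].[O:6]=[CH:3][OH:4]`. Read the reactant from the formyl end. C3 is the formyl carbon, with a double bond to O4 and a single bond to O6. O6 leads to C2, a methylene carbon. C2 is joined to C9. C9 carries the hydrogen H9, a methyl group and one further group, here the methoxymethyl group.

Four other esters are built the same way, and that one group on C9 is all that differs. The cyclopropyl member is `C[C@H](COC=O)C1CC1`, the 4-fluorophenyl member is `C[C@H](COC=O)c1ccc(F)cc1`, the ethoxy member is `CCO[C@H](C)COC=O`, and the isopropyl member is `CC(C)[C@@H](C)COC=O`.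

Now the reaction itself, which is the same in all five. The H9-O4 bond forms, the H9-C9 bond breaks and the C2-O6 bond breaks. C9-C2 rises to a double bond, O6-C3 rises to a double bond, and C3-O4 drops to a single bond. One bond forms and two break, then, while three others change their order. At the transition state the reacting atoms C9, C2, O6, C3, O4 and H9 form a ring of six atoms. One product is formic acid, `O=CO`, in every member. The other is an alkene, which for the methoxymethyl member is `C=C(C)COC`.

Where does the varied group sit relative to all this? It is bound directly to C9, the carbon that gives up H9. As drawn, it stays on C9 in the alkene, right on the new double bond. A useful way to sort the members is by the atom that joins the group to C9. In the ethoxy member that atom is an oxygen. In the other four it is a carbon. The 4-fluorophenyl member joins through a carbon of a benzene ring, with the fluorine across the ring from the join. The cyclopropyl member joins through a carbon of a three-membered ring. The isopropyl member joins through a carbon that carries two methyl groups. The methoxymethyl member joins through a methylene carbon, and its oxygen stands one carbon away from C9. Two members thus carry an oxygen in the varied group, at different distances from C9.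

What might one conclude from these drawings alone? Here is what a forecaster expected from the structures. The forecaster reasoned that the barrier would depend on how the group on C9 handles the forming double bond between C9 and C2. It expected that a partial positive charge would build along that fragment as the carbon-oxygen bond stretched. Groups able to conjugate with the emerging double bond should lower the barrier most. The forecaster expected that the 4-fluorophenyl ring would give the lowest barrier, since a conjugated system with the ring would already be forming at the transition state. The forecaster reasoned that the ring would also help to loosen H9. The ethoxy group should come next, since its oxygen lone pairs would support the emerging double bond and the positive character near C9. The forecaster judged that the cyclopropyl ring would stand third, since conjugation through its bent bonds should be weaker than an aryl ring or a lone pair but better than a plain alkyl group. The isopropyl group was thought to offer only weak donation to the forming alkene, and it should stand fourth. The forecaster expected that the methoxymethyl member would stand highest, since its oxygen should withdraw charge inductively from C9.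

Now for the energies, where one convention applies throughout: energies are given in electronic energy at ωB97M-V/def2-TZVP//B3LYP-D3(BJ)/def2-SVP in the gas phase, unless something else is named, and a barrier is counted from the reactant at its lowest located minimum. The blind forecast that the barriers would rise in the order the 4-fluorophenyl member, the ethoxy member, the cyclopropyl member, the isopropyl member and the methoxymethyl member does not hold: in rising order of the barrier in electronic energy above the reactant at its lowest located minimum at ωB97M-V/def2-TZVP//B3LYP-D3(BJ)/def2-SVP in the gas phase: the isopropyl member, 53.3 kcal/mol, and the 4-fluorophenyl member, 53.7 kcal/mol, and the methoxymethyl member, 53.9 kcal/mol, and the cyclopropyl member, 54.2 kcal/mol, about the same; the ethoxy member, 59.4 kcal/mol. Side by side, the series covers a range of 6.1 kcal/mol between the lowest and the highest value of the barrier in electronic energy above the reactant at its lowest located minimum at ωB97M-V/def2-TZVP//B3LYP-D3(BJ)/def2-SVP in the gas phase in the series.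

Which other quantity changes from member to member beside the barrier? Begin with the reaction energy. In rising order of the reaction energy in electronic energy between the separate, relaxed molecules of the two sides at ωB97M-V/def2-TZVP//B3LYP-D3(BJ)/def2-SVP in the gas phase: the ethoxy member, 9.3 kcal/mol; the 4-fluorophenyl member, 14.8 kcal/mol, and the isopropyl member, 15.1 kcal/mol, about the same; the cyclopropyl member, 16.3 kcal/mol, and the methoxymethyl member, 16.3 kcal/mol, about the same.

Next comes the transition state itself, and for this question the bond orders are of Wiberg's kind, in the IAO basis, at B3LYP-D3(BJ)/def2-SVP. How far have the bonds moved at that point? The transition state is central in all five members. Bond by bond, H9-O4 has covered 44% of the way to its product bond order at the transition state of the methoxymethyl member, H9-C9 has covered 52% of the way to its product bond order, and C2-O6 has covered 61% of the way to its product bond order. Set beside these, H9-O4 has covered 38% of the way to its product bond order at the transition state of the ethoxy member, H9-C9 has covered 46% of the way to its product bond order, and C2-O6 has covered 60% of the way to its product bond order.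

Now take each member as a whole: the three forming and breaking bonds have made 52% of their change in bond order on average at the transition state of the methoxymethyl member, the three forming and breaking bonds have made 51% of their change in bond order on average at the transition state of the 4-fluorophenyl member, and the three forming and breaking bonds have made 48% of their change in bond order on average at the transition state of the ethoxy member. The other two members complete the set: the three forming and breaking bonds have made 51% of their change in bond order on average at the transition state of the cyclopropyl member, and the three forming and breaking bonds have made 51% of their change in bond order on average at the transition state of the isopropyl member.

One quantity remains to ask about: how evenly do the bonds change? The optimised saddle points carry a synchronicity of 0.92 at the transition state of the methoxymethyl member and a synchronicity of 0.92 at the transition state of the 4-fluorophenyl member. Beside these stand a synchronicity of 0.90 at the transition state of the cyclopropyl member and a synchronicity of 0.90 at the transition state of the isopropyl member. The fifth value is a synchronicity of 0.87 at the transition state of the ethoxy member.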